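`Cl/[CH:9]=[CH:5]/[CH:6]=[CH:1]/CCC[CH:7]=[CH2:8]`

The open chain as drawn carries a chlorine on C9, at one end of the conjugated run C9, C5, C6, C1. C1, at the other end of that run, bears a tether of three methylene groups. The tether ends at C7, and C7 is doubly bonded to the methylene end C8. No other group sits on the reacting atoms. The step as drawn is `Cl/[CH:9]=[CH:5]/[CH:6]=[CH:1]/CCC[CH:7]=[CH2:8]>>Cl[C@H:9]1[CH2:8][C@@H:7]2CCC[C@H:1]2[CH:6]=[CH:5]1`.

As drawn, from left to right, this step is an intramolecular Diels-Alder reaction.

C1-C7 and C9-C8 are the two new bonds. C1-C6, C5-C9 and C7-C8 each drop to a single bond, and C6-C5 rises to a double bond. The structure on the right holds a six-membered ring fused to a five-membered ring.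

The forecaster reasoned that a dienophile with no strong withdrawing group would give only a weak electronic push toward uneven bond formation. It thought the chlorine on C9 would be a mild perturbation. The forecaster concluded that the tether would hold C1 and C7 close, so C1-C7 should change before C9-C8. A path in one stage with no intermediate was expected. The transition state should lie central, with both new bonds partly formed. The forecaster reasoned that an unactivated diene and dienophile would make the climb demanding. It expected the tether to offset part of that cost and the trans closure to add to it.

The calculation can now speak to each of these points. In what follows, the level is B3LYP-D3(BJ)/def2-SVP in the gas phase, the energies are given in electronic energy and a barrier is counted from the minimum at the reactant end of the path, unless something else is named. By bond order is meant the Wiberg bond order in the IAO basis, by charge the IAO charge.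

The two contacts to watch are C1-C7 and C9-C8: at 3% of the stretch of the path in which the bonds change, the electronic energy at B3LYP-D3(BJ)/def2-SVP in the gas phase is 9.8 kcal/mol above the minimum at the reactant end of the path, with C1-C7 at 2.63 Å (bond order 0.06), C9-C8 at 2.70 Å (0.06).

Where does the transition state lie? 45% of the stretch of the path in which the bonds change lies before the transition state. For the character of that saddle point, the blind forecast that the transition state would be central does not hold: judged by how far the bond changes have come at the transition state, 36% on average (under 40% early, over 60% late), the transition state is early; the per cent of the stretch says where it lies on the way, which is another measure.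

How high is the saddle point? With the energies recomputed on the same geometries, the calculation arrives at a barrier of 24.0 kcal/mol at ωB97M-V/def2-TZVP//B3LYP-D3(BJ)/def2-SVP in the gas phase, in electronic energy, above the minimum at the reactant end of the path. The path itself has a barrier of 19.7 kcal/mol at B3LYP-D3(BJ)/def2-SVP in the gas phase, in electronic energy, above the minimum at the reactant end of the path. The blind forecast of 25.0 kcal/mol for the barrier in electronic energy above the minimum at the reactant end of the path at B3LYP-D3(BJ)/def2-SVP in the gas phase turned out 5.3 kcal/mol too high.

Do C1-C7 and C9-C8 change together or one after the other? The blind forecast that C1-C7 would change before C9-C8 along the path does not hold: along the path C9-C8 and C1-C7 change together. C1-C7 reaches half of its change at 54% of the stretch of the path in which the bonds change, and C9-C8 reaches half of its change at 53% of that stretch. At the saddle point itself, C9-C8 and C1-C7 are about equally far along at the transition state. The blind forecast that the path would run in one stage holds: along the path the bonds change in one stage.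

The same two bonds, C1-C7 and C9-C8, are the ones to read at the next point: at 49% of the stretch of the path in which the bonds change, the electronic energy at B3LYP-D3(BJ)/def2-SVP in the gas phase is 19.4 kcal/mol above the minimum at the reactant end of the path, with C1-C7 at 2.16 Å (bond order 0.42), C9-C8 at 2.20 Å (0.44).

The point at 49% of that stretch is not the path's end: its energy stands 56.6 kcal/mol above the minimum at the product end of the path. The calculation gives a reaction energy of -37.2 kcal/mol at B3LYP-D3(BJ)/def2-SVP in the gas phase, in electronic energy, between the minima at the two ends of the path.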